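A: The forecaster could see the drawn structures and which bonds change, but it could see no number of the calculation. The reaction as drawn: `O=C(/C(C)=C/c1ccc(C(C)(C)C)cc1)N[C@@H](c1ccc(NS(C)(=O)=O)[c:1]([CH:8]=[CH2:3])c1)C.[C:7](C)(C)C>>C[C:7](C)([CH2:3][CH:8][c:1]1c(ccc(c1)[C@@H](C)NC(/C(C)=C/c1ccc(C(C)(C)C)cc1)=O)NS(C)(=O)=O)C`

B: What does the drawing say?

A: As drawn, the step is an addition of a carbon radical at the unsubstituted end of a vinyl arene.

A: C3-C7 forms between the tert-butyl radical and the substrate, and C3-C8 turns into a single bond. In the product, C8 carries the radical.

B: What did the forecaster make of that?

A: The forecaster reasoned that the ring should stabilise the radical at C8, so the step should be clearly exothermic. With that driving force, the transition state should be early and the forming bond should be long.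

B: And what would push the other way?

A: The forecaster expected repulsion from the three methyl groups of the radical at the forming bond. That repulsion should raise the barrier and slightly shorten C3-C7 at the transition state, compared with a methyl radical. Twisting of the vinyl group by the ortho sulfonamide might add a small cost. The forecaster judged polar help to be modest but real. It also thought the partners would lose part of their mutual attraction at the saddle point. That loss should add to the barrier.

B: What did all this come down to?

A: The forecaster concluded with one figure for the barrier and one for C3-C7 at the saddle.

B: Now the calculation, please.

A: The origin of the structures and energies is OrbMol v2 (a neural network potential). Throughout, barriers start from the two partners' complex, in gas-phase electronic energy.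

B: How high is the step?

A: The calculation yields a 2.6 kcal/mol barrier. The blind forecast of 6.5 kcal/mol for the barrier lies 3.9 kcal/mol over the calculated value. The start is one located arrangement of the partners, in one conformer, which need not be the lowest.

B: And the overall energy of the step?

A: Next comes a reaction energy that comes to -30.2 kcal/mol between the path's two minima.

B: What about the bond inside the vinyl group?

A: The three structures give a C3-C8 separation of 1.33 Å at the reactant end, then C3-C8 measuring 1.36 Å at the saddle, then C3-C8 measuring 1.49 Å at the end of the path.

B: And its neighbour at the ring?

A: That bond gives C8-C1 at 1.47 Å at the reactant end, then C8-C1 measuring 1.46 Å at the transition state, then C8-C1 measuring 1.41 Å at the end of the path.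

B: Now the bond between the partners.

A: Once formed, it shows C3-C7 of length 1.55 Å in the path's last minimum.

B: And at the transition state?

A: It comes out with C3-C7 measuring 2.34 Å at the saddle. The forecast of 2.33 Å for C3-C7 is 0.01 Å shorter than the calculated value. The potential aims to copy ωB97M-V in def2-TZVPD.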